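The reactant side is a single chain, `[H]/N=[CH:2]\[C@H:7](C)[C@H:9](C)[OH:1]`: an imine carbon bonded to a methyl-bearing carbon, and this to a second methyl-bearing carbon that holds the hydroxyl group. The product side is `C/[CH:9]=[CH:7]\C` and `[H]/N=[CH:2]\[OH:1]`. Between the two drawings C2-O1 forms, while C7-C2 and C9-O1 break; the reacting atoms make a ring of four atoms at the transition state. For the alkene and the hydroxy imine, the product end of the path is one complex in which the product molecules lie side by side.

The Wiberg bond orders (IAO basis, at B3LYP-D3(BJ)/def2-SVP) of the bonds that change, each at the reactant end of the path, at the transition state and at the product end: C2-O1 0.00, 0.66, 1.10; C7-C2 0.99, 0.65, 0.00; C9-O1 0.97, 0.35, 0.01; C9-C7 0.96, 1.20, 1.88.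

C9-O1 is the bond from the hydroxyl oxygen to its carbinol carbon, and C7-C2 ties the imine carbon to the chain. In the calculation, of the bonds that form or break, C9-O1, which breaks, has come furthest at the transition state, 64% of its change in bond order, and C7-C2, which breaks, least, 34%.

A synchronicity of 1 would mean that the bonds that form or break (C2-O1, C7-C2 and C9-O1) have all gone through the same share of their change in bond order at the transition state; it is 0.82, and the bonds that only change their order are not counted in it.

In e, and once more in the order reactant end of the path, transition state, product end, the labelled atoms bear these IAO charges, at B3LYP-D3(BJ)/def2-SVP: C2 0.06, 0.19, 0.23; C7 -0.14, -0.18, -0.14; C9 0.12, 0.07, -0.14; O1 -0.54, -0.53, -0.47.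

C2 is the imine carbon, doubly bonded to nitrogen in both drawings; it exchanges its carbon neighbour C7 for the hydroxyl oxygen O1. Among the computed charges, the largest shift toward positive charge among the labelled atoms on the way to the transition state is C2's: 0.13 e.

Reactant end of the path, transition state, product end: in that order, the sum of the Wiberg orders of the changing bonds that end at one atom: C2 (C2-O1 and C7-C2): 0.99, 1.31, 1.10, the transition state's the highest of the three.

For the passage of the hydroxyl group from C9 to C2 with release of the alkene, the calculation gives a 76.8 kcal/mol barrier in electronic energy above the minimum at the reactant end of the path at ωB97M-V/def2-TZVP//B3LYP-D3(BJ)/def2-SVP in the gas phase.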